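Before any number is quoted, it pays to see what is drawn. In `Cc1ccc([N:5]=[N+:3]=[N-:1])cc1` the azide chain runs N5, N3, N1; N5 carries the tolyl ring, N3 the formal positive charge and N1 the formal negative one. In `C/[CH:2]=[CH:8]/C=O` the alkene carbon C2 bears a methyl group and C8 bears the aldehyde group. The product `Cc1ccc([N:5]2[N:3]=[N:1][C@@H:2](C)[C@@H:8]2C=O)cc1` contains a new ring of five atoms. Two bonds form: N5-C8 closes at the aldehyde-bearing carbon and N1-C2 closes at the methyl-bearing carbon. C8-C2 and N5-N3 each drop to a single bond.

How high is the saddle point of this ring closure? And is that one number, or several? A convention has to be fixed before anything can be quoted: unless something else is named, an energy here is an electronic energy at ωB97M-V/def2-TZVP on geometries from B3LYP-D3(BJ)/def2-SVP in the gas phase, and a barrier is counted from the separated molecules. Under that convention the calculation finds a barrier of 19.5 kcal/mol in electronic energy above the separated molecules at ωB97M-V/def2-TZVP//B3LYP-D3(BJ)/def2-SVP in the gas phase.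

What happens once the vibrations are counted? The next rung is a barrier of 20.6 kcal/mol in electronic energy with zero-point energy above the separated molecules at ωB97M-V/def2-TZVP//B3LYP-D3(BJ)/def2-SVP in the gas phase. Thermal terms then lead to a barrier of 20.0 kcal/mol in enthalpy above the separated molecules at ωB97M-V/def2-TZVP//B3LYP-D3(BJ)/def2-SVP in the gas phase. The step to free energy is the one to ask about with care, and the same saddle point now shows a barrier of 33.8 kcal/mol in free energy (harmonic, 1 atm) above the separated molecules at ωB97M-V/def2-TZVP//B3LYP-D3(BJ)/def2-SVP in the gas phase.

Does that value depend on how the softest vibrations are handled? With the alternative treatment the computed value is a barrier of 34.4 kcal/mol in free energy (low modes after Grimme, 1 atm) above the separated molecules at ωB97M-V/def2-TZVP//B3LYP-D3(BJ)/def2-SVP in the gas phase.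

Which concentration does a free energy refer to? The standard state of a free energy for dissolved species is a chosen reference concentration of one mole per litre for every species, in place of the reference pressure used for a gas. Referred to that concentration, the harmonic count becomes a barrier of 31.9 kcal/mol in free energy (harmonic, 1 M) above the separated molecules at ωB97M-V/def2-TZVP//B3LYP-D3(BJ)/def2-SVP in the gas phase. The treatment of low modes combined with it yields a barrier of 32.5 kcal/mol in free energy (low modes after Grimme, 1 M) above the separated molecules at ωB97M-V/def2-TZVP//B3LYP-D3(BJ)/def2-SVP in the gas phase.

One question remains: from where is the climb counted? The two molecules can meet in a complex ahead of the saddle point, and that complex is a starting point of its own. Taken from there, the optimised structures give a barrier of 24.7 kcal/mol in electronic energy above the complex of the two partners at ωB97M-V/def2-TZVP//B3LYP-D3(BJ)/def2-SVP in the gas phase. The free energy can be referred to this zero too, as a barrier of 28.1 kcal/mol in free energy (harmonic, 1 atm) above the complex of the two partners at ωB97M-V/def2-TZVP//B3LYP-D3(BJ)/def2-SVP in the gas phase.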